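`COC(=O)[C:1]1=[C:6](c2ccc([N+](=O)[O-])cc2)[CH2:5][N:7]=[N:9][CH2:3]1`

Start with the bonds that have to go, C5-N7 and C3-N9, in this reaction: `COC(=O)[C:1]1=[C:6](c2ccc([N+](=O)[O-])cc2)[CH2:5][N:7]=[N:9][CH2:3]1>>COC(=O)[C:1]([C:6](c1ccc([N+](=O)[O-])cc1)=[CH2:5])=[CH2:3].[N:7]#[N:9]`.

The step drawn here, read from left to right, is a retro-Diels-Alder loss of dinitrogen from a 3,6-dihydropyridazine to a diene.

The reactant, `COC(=O)[C:1]1=[C:6](c2ccc([N+](=O)[O-])cc2)[CH2:5][N:7]=[N:9][CH2:3]1`, is a six-membered ring of four carbons and two adjacent nitrogens, and the ring holds two double bonds, one between two carbons and one between the two nitrogens. C5 and C3 are its two methylene carbons, each with two hydrogens. C5 is bonded to N7 and C6, while C3 is bonded to N9 and C1. C1 and C6 are the doubly bonded ring carbons. C1 carries a methyl ester group, attached through the carbonyl carbon. C6 carries a phenyl ring with a nitro group on the ring carbon opposite the point of attachment.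

The product side holds two separate molecules. One is dinitrogen, `[N:7]#[N:9]`, made of N7 and N9; the bond N9-N7 is double in the ring and triple in the free molecule. The other is the open-chain diene `[CH2:3]=[C:1]([C:6](=[CH2:5])c1ccc([N+](=O)[O-])cc1)C(=O)OC`, whose four-carbon backbone runs C3, C1, C6, C5. C6-C1 drops to a single bond and links the two alkene units. C5-C6 rises to a double bond, and C1-C3 rises to a double bond. C5 and C3 are now the methylene ends of the diene, with C5-N7 and C3-N9 gone. No pair of atoms that is apart in the reactant is bonded on the product side.

A reaction energy is the difference between the separate, relaxed molecules of the two sides; both levels are run on one set of geometries, from B3LYP-D3(BJ)/def2-SVP; all energies are electronic energies in the gas phase.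

The reaction energy of this step is -36.7 kcal/mol at M06-2X/def2-TZVP, -36.3 kcal/mol at ωB97M-V/def2-TZVP, a shift of +0.4 kcal/mol.

Over 345 counted steps of this class, the median shift is +1.1 kcal/mol and eight of ten fall between +0.6 kcal/mol and +1.8 kcal/mol; among those counted, this step lies under that span.

With a further step of this class in hand, the reaction energy at ωB97M-V/def2-TZVP is estimated as the one at M06-2X/def2-TZVP plus 1.1 kcal/mol; 0.7 kcal/mol is the margin, as far as that span reaches from the median; such a margin covers the move from one level to the other and says nothing of the error left at the second.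

On this step: -36.7 kcal/mol plus 1.1 kcal/mol gives -35.6 kcal/mol, against -36.3 kcal/mol at ωB97M-V/def2-TZVP; the difference, 0.7 kcal/mol, is inside the margin; since the margin is the span's longer side, a step beyond the end nearer the median can still lie inside it.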